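A: Start with what is drawn in `C[Si](C)(C)O[C:5]([CH2:9][O:7][CH:8]=[CH2:4])=[CH2:1]`. C5 carries a trimethylsilyloxy group and a double bond to the methylene end C1. Its other neighbour is the methylene C9, which is joined to O7. O7 is bonded to C8, which bears one hydrogen and a double bond to the methylene end C4.

B: Which atoms take part?

A: Six of them: C1, C5, C9, O7, C8 and C4, a chain with C1 and C4 at its two ends. C4-C1 forms and O7-C9 breaks. C8-O7 rises to a double bond and C9-C5 rises to a double bond; C4-C8 drops to a single bond and C5-C1 drops to a single bond. With labels, the step is `C[Si](C)(C)O[C:5]([CH2:9][O:7][CH:8]=[CH2:4])=[CH2:1]>>C[Si](C)(C)O[C:5](=[CH2:9])[CH2:1][CH2:4][CH:8]=[O:7]`.

B: Where do the rival paths part?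

A: Both paths make and break the same bonds and end in the same product. They go by different names: at the transition state the six reacting atoms form a ring, a chair on one path and a boat on the other.

B: What would one expect from the structures alone?

A: The forecaster reasoned that no terminus carries a substituent that would favour the boat. It reasoned that the silyloxy group on C5 would not discriminate strongly between the two shapes. The forecaster thought that the chair would keep the two pi systems staggered, and that the boat would force them to eclipse. The boat was thought to bring C5 and C8 face to face in an unfavourable way. The forecaster expected that the chair path would have the lower barrier, and it guessed a figure for the gap.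

Now the energies. The level is ωB97M-V/def2-TZVP//B3LYP-D3(BJ)/def2-SVP in the gas phase and the energies are given in electronic energy, unless something else is named; a barrier is counted from the reactant at its lowest located minimum. The blind forecast that the chair path would have the lower barrier holds: the barrier in electronic energy above the reactant at its lowest located minimum at ωB97M-V/def2-TZVP//B3LYP-D3(BJ)/def2-SVP in the gas phase on the boat path, 38.3 kcal/mol, is higher than that on the chair path, 35.1 kcal/mol. As for the gap, the blind forecast of 6.0 kcal/mol for the gap by which the chair path would lie below the other, both barriers taken in electronic energy above the reactant at its lowest located minimum at ωB97M-V/def2-TZVP//B3LYP-D3(BJ)/def2-SVP in the gas phase, came out 2.8 kcal/mol too large.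

B: Chair first: how far have the changing bonds come?

A: One convention first: by bond order is meant the Wiberg bond order in the IAO basis, by charge the IAO charge, at B3LYP-D3(BJ)/def2-SVP. The optimised chair structure has lengths of 2.38 Å for C4-C1 and 1.94 Å for O7-C9 at the chair transition state. At the chair transition state, O7-C9 is further along than C4-C1.

B: And the boat?

A: The boat structure shows lengths of 2.44 Å for C4-C1 and 1.95 Å for O7-C9 at the boat transition state, and at the boat transition state, C4-C1 is less advanced than O7-C9. The transition state is central in both paths.

B: Where do the two barriers stand side by side?

A: In the calculation, the barrier in electronic energy above the reactant at its lowest located minimum at ωB97M-V/def2-TZVP//B3LYP-D3(BJ)/def2-SVP in the gas phase of the boat path lies 3.2 kcal/mol above that of the chair path. The chair path is favoured over the boat path, of the paths computed.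

B: Where do the two transition states differ?

A: At the new bond, C4-C1 at the chair transition state, 2.38 Å, is shorter than that bond at the boat transition state, 2.44 Å.

B: And the remaining atoms?

A: The two paths are about the same in the O7-C9 distance, the charge on C4, the charge on O7, the charge on C9 and the charge on C1, all at the transition state.

B: What about the energy of the overall step?

A: The reaction energy in electronic energy between the separate, relaxed molecules of the two sides at ωB97M-V/def2-TZVP//B3LYP-D3(BJ)/def2-SVP in the gas phase on the chair path, -20.2 kcal/mol, and that on the boat path, -20.2 kcal/mol, are about the same.

B: And at the level used for the geometries?

A: The barrier in electronic energy above the reactant at its lowest located minimum at B3LYP-D3(BJ)/def2-SVP in the gas phase on the boat path, 32.2 kcal/mol, is higher than that on the chair path, 29.4 kcal/mol.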